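Study notes on one step, as drawn: `N#C[C:11]1=[C:4](C#N)[C@@:6]2(c3ccco3)[CH:1]=[CH:5][C@@H:8]1[CH2:10][CH2:9]2>>N#C[c:11]1[c:4](C#N)[c:6](-c2ccco2)[cH:1][cH:5][cH:8]1.[CH2:10]=[CH2:9]`.

Read the substituents off. C4 and C11 each carry a cyano group and share the drawn double bond C4-C11, with C4 bonded to C6 and C11 bonded to C8. C6 is a quaternary carbon that carries a furan ring, attached through the ring carbon next to the oxygen; C8 carries one hydrogen. C1 and C5 each carry one hydrogen and share the second drawn double bond, C5-C1, with C1 on C6 and C5 on C8. C9 and C10 are methylene carbons joined by a single bond, C9 on C6 and C10 on C8.

So C6 and C8 are the two bridgeheads, linked by three bridges of two carbons each: the dicyano alkene, the unsubstituted alkene and the saturated bridge. Any two bridges plus the bridgeheads make a six-membered ring. The ring through C4, C11, C5 and C1 already holds two double bonds.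

The right side has `N#C[c:11]1[cH:8][cH:5][cH:1][c:6](-c2ccco2)[c:4]1C#N`, a benzene ring with the furan ring on C6 and cyano groups on C4 and C11, plus ethene, `[CH2:10]=[CH2:9]`. To get there the saturated bridge has to leave as one piece: C6-C9 breaks and C8-C10 breaks. The two methylene carbons stay joined, and C10-C9 rises to a double bond. C6 and C8 each go from four neighbours to three. In the ring, C6-C4, C6-C1, C11-C8 and C8-C5, all drawn single, gain double-bond character, and the two drawn double bonds become bonds of the benzene ring. The cyano groups and the furan ring stay attached throughout. One molecule goes in and two come out.

How high is the saddle point on the way there?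

Each number in a solvent rests on single points at the gas-phase geometries, in electronic energy at B3LYP-D3(BJ)/def2-SVP, and is set against the gas phase; the barrier is counted from the minimum at the reactant end of the path; up to 0.5 kcal/mol counts as about the same. For this loss of ethene the calculation finds a barrier of 25.9 kcal/mol in the gas phase. Acetonitrile raises the barrier by 0.5 kcal/mol in the conductor-like model and raises it by 1.0 kcal/mol in SMD: the first counts as about the same as in the gas phase. Toluene raises the barrier by 0.3 kcal/mol in the conductor-like model and raises it by 0.7 kcal/mol in SMD: the first counts as about the same as in the gas phase. In the conductor-like model the barrier comes out about the same in acetonitrile and in toluene: 0.2 kcal/mol apart. Charges are IAO charges. The labelled atoms are the ring carbons C6, C4, C11, C8, C5 and C1 and the methylene carbons C9 and C10: C6-C9 and C8-C10 break, C6-C4, C6-C1, C11-C8, C8-C5 and C10-C9 gain double-bond character, and C4-C11 and C5-C1 end as bonds of the benzene ring. At the transition state the labelled atoms bear about as much charge, signs aside, as at the reactant end of the path. In every 100 steps computed alike whose labelled atoms bear about as much charge, signs aside, at the transition state, acetonitrile in the conductor-like model lowers the barrier in 46, raises it in 18 and leaves it about the same in 36: this step belongs to the 36 with about the same barrier; in SMD acetonitrile raises this step's barrier. On the same geometries the more reliable ωB97M-V/def2-TZVP gives this step a gas-phase barrier of 34.0 kcal/mol.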